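Let us begin with what stands on the board. One molecule is `CC[N+:4](=[CH2:7])[O-:8]`, a nitrone: N4 carries an ethyl group and the formal positive charge, C7 is a methylene end with two hydrogens, and O8 carries the formal negative charge. The other is `C[C:5]#[C:1]c1ccccn1`, an alkyne with two different ends: C5 bears a methyl group, and C1 bears a pyridyl ring, attached through the ring carbon next to the ring nitrogen.

C7 and O8 have to reach the two ends of the triple bond, and the alkyne can be offered to them in two ways. That is our fork. On path 1, drawn as `CC[N+:4](=[CH2:7])[O-:8].C[C:5]#[C:1]c1ccccn1>>CC[N:4]1[CH2:7][C:5](C)=[C:1](c2ccccn2)[O:8]1`, C7-C5 forms and O8-C1 forms, and the product is `CCN1CC(C)=C(c2ccccn2)O1`. On path 2, drawn as `CC[N+:4](=[CH2:7])[O-:8].C[C:5]#[C:1]c1ccccn1>>CC[N:4]1[CH2:7][C:1](c2ccccn2)=[C:5](C)[O:8]1`, C7-C1 forms and O8-C5 forms, and the product is `CC[N:4]1[CH2:7][C:1](c2ccccn2)=[C:5](C)[O:8]1`. On either path a five-membered ring closes, C1-C5 drops from a triple to a double bond, and C7-N4 drops to a single bond. In the product of path 1 the pyridyl ring stands on the ring carbon bonded to O8; in the product of path 2 it stands on the ring carbon bonded to C7.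

For the transition states we need one convention: the charges are IAO charges and the bond orders are of Wiberg's kind, in the IAO basis, at B3LYP-D3(BJ)/def2-SVP.

Before any number is written down, we take the forecast made from the structures alone. The forecaster reasoned that the pyridyl ring would polarise the triple bond. It reasoned that C1 would be the carbon better able to bear developing charge, and that C5 would be the site an incoming carbon terminus prefers. The forecaster assumed that the carbon-carbon bond would be the more advanced of the two new bonds. It argued that C7 reaching for C5 would leave the partly built character on C1, where the ring could delocalise it. The forecaster expected that path 2 would leave C5 waiting for oxygen, and that the ring beside C7 would have to twist somewhat out of conjugation. The forecaster expected that path 1 would have the lower barrier, and that a definite gap would separate it from path 2.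

The setting, unless another is named: electronic energy, ωB97M-V/def2-TZVP//B3LYP-D3(BJ)/def2-SVP, the gas phase, with a barrier measured from the separated molecules. The blind forecast that path 1 would have the lower barrier does not hold: the barrier in electronic energy above the separated molecules at ωB97M-V/def2-TZVP//B3LYP-D3(BJ)/def2-SVP in the gas phase on path 2, 10.5 kcal/mol, is lower than that on path 1, 14.1 kcal/mol. On the width of the gap, the blind forecast of 2.0 kcal/mol for the gap by which path 1 would lie below the other, both barriers taken in electronic energy above the separated molecules at ωB97M-V/def2-TZVP//B3LYP-D3(BJ)/def2-SVP in the gas phase, came out 5.6 kcal/mol too large.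

In the calculation, path 2 is favoured over path 1, of the paths computed, and the barrier in electronic energy above the separated molecules at ωB97M-V/def2-TZVP//B3LYP-D3(BJ)/def2-SVP in the gas phase of path 1 lies 3.6 kcal/mol above that of path 2. The two products come next. The reaction energy in electronic energy between the separate, relaxed molecules of the two sides at ωB97M-V/def2-TZVP//B3LYP-D3(BJ)/def2-SVP in the gas phase on path 2, -54.7 kcal/mol, is lower than that on path 1, -51.3 kcal/mol.

Now we go to the transition states, where the reacting atoms form a ring of five atoms on each path. How far along are they? The transition state is early in both paths. And how do the two forming bonds stand to each other? At the transition state of path 1, O8-C1 is less advanced than C7-C5. Turning to the other path, at the transition state of path 2, C7-C1 and O8-C5 are about equally far along. Synchronicity gives one number for each saddle point, and the synchronicity at the transition state of path 2, 0.92, is larger than that at the transition state of path 1, 0.72. The nitrone end of the story needs a separate look. The two paths are about the same in the mean share of their change in bond order that the two forming bonds have made, the charge on C7 and the charge on O8, all at the transition state.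

At the two alkyne carbons the paths part. Path 1 shows -0.06 e on C5 at the transition state of path 1 and -0.02 e on C1. Path 2 shows -0.13 e on C1 at the transition state of path 2 and 0.04 e on C5.

Another pair of barriers belongs on the board: the barrier in electronic energy above the separated molecules at B3LYP-D3(BJ)/def2-SVP in the gas phase on path 2, 5.4 kcal/mol, is lower than that on path 1, 7.5 kcal/mol.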